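Which bonds have to be made and broken in `CC(C)[C:3]([C:2](C)=[O:4])=[C:9]=[O:6].C1C[C:1](=[O:10])C1>>CC(C)[C:3]1=[C:2](C)[O:4][C:1]2(CCC2)[O:10][C:9]1=[O:6]`? Two bonds form, O4-C1 and C9-O10, and none breaks as drawn. In the same step C2-C3 rises to a double bond, while O4-C2, C3-C9 and C1-O10 each drop to a single bond.

As drawn, from left to right, this step is a [4+2] cycloaddition of an alpha-oxoketene with a carbonyl compound to a 1,3-dioxin-4-one.

What does each partner bring? In the alpha-oxoketene, C3 carries the isopropyl group, C2 and, by a double bond, C9; C2 bears a methyl group and O4; C9 bears O6. In the carbonyl compound, C1 is the carbonyl carbon of a four-membered ring and O10 is its oxygen. The product holds a six-membered ring joined to that four-membered ring. Both O4 and O10 end up on C1.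

A sceptic wants several things settled before quoting any barrier. How high is the saddle point? Does that height stay put when the kind of energy changes? Does it stay put when the level or the medium changes?

The level is ωB97M-V/def2-TZVP//B3LYP-D3(BJ)/def2-SVP in the gas phase and the energies are given in electronic energy, unless something else is named; a barrier is counted from the separated molecules. On that footing the calculation finds a barrier in electronic energy above the separated molecules at ωB97M-V/def2-TZVP//B3LYP-D3(BJ)/def2-SVP in the gas phase that comes to 7.4 kcal/mol.

This is a bare electronic number, so what does it become once vibrations count? Zero-point energy is the term to check, and with it the step carries a barrier in electronic energy with zero-point energy above the separated molecules at ωB97M-V/def2-TZVP//B3LYP-D3(BJ)/def2-SVP in the gas phase that comes to 9.4 kcal/mol. Enthalpy comes next, with a barrier in enthalpy above the separated molecules at ωB97M-V/def2-TZVP//B3LYP-D3(BJ)/def2-SVP in the gas phase that comes to 8.4 kcal/mol. The free energy of activation is the free energy of the saddle point minus that of the separated molecules in their chosen standard state. The harmonic treatment yields a barrier in free energy (harmonic, 1 atm) above the separated molecules at ωB97M-V/def2-TZVP//B3LYP-D3(BJ)/def2-SVP in the gas phase that comes to 23.9 kcal/mol. Two choices inside that quantity still need checking: the low modes and the standard state. Treating the low modes after Grimme yields a barrier in free energy (low modes after Grimme, 1 atm) above the separated molecules at ωB97M-V/def2-TZVP//B3LYP-D3(BJ)/def2-SVP in the gas phase that comes to 23.6 kcal/mol. The harmonic treatment at the other standard state yields a barrier in free energy (harmonic, 1 M) above the separated molecules at ωB97M-V/def2-TZVP//B3LYP-D3(BJ)/def2-SVP in the gas phase that comes to 22.0 kcal/mol. With both choices made, the step carries a barrier in free energy (low modes after Grimme, 1 M) above the separated molecules at ωB97M-V/def2-TZVP//B3LYP-D3(BJ)/def2-SVP in the gas phase that comes to 21.7 kcal/mol.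

Keeping the geometries, what do other levels give? The barrier in electronic energy above the separated molecules in the gas phase, always with the saddle point and the minima on both sides as optimised at B3LYP-D3(BJ)/def2-SVP, comes to 2.9 kcal/mol at B3LYP-D3(BJ)/def2-SVP, 8.3 kcal/mol at M06-2X/6-311+G(d,p), 5.3 kcal/mol at M06-2X/6-31G(d), 5.5 kcal/mol at ωB97X-D/def2-SVP and 7.4 kcal/mol at ωB97M-V/def2-TZVP. Taken one at a time against the geometry's own level, in electronic energy in the gas phase, the change from B3LYP-D3(BJ)/def2-SVP to M06-2X/6-31G(d)//B3LYP-D3(BJ)/def2-SVP raises the barrier, counted from the separated molecules, by 2.5 kcal/mol. Next, in electronic energy in the gas phase, the change from B3LYP-D3(BJ)/def2-SVP to ωB97X-D/def2-SVP//B3LYP-D3(BJ)/def2-SVP raises the barrier, counted from the separated molecules, by 2.7 kcal/mol. Last, in electronic energy in the gas phase, the change from B3LYP-D3(BJ)/def2-SVP to M06-2X/6-311+G(d,p)//B3LYP-D3(BJ)/def2-SVP raises the barrier, counted from the separated molecules, by 5.5 kcal/mol.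

Does a continuum medium shift the barrier? For one medium, going from the gas phase to a conductor-like polarizable continuum model of toluene at B3LYP-D3(BJ)/def2-SVP, in electronic energy, raises the barrier, counted from the separated molecules, by 1.9 kcal/mol, and going from the gas phase to the SMD (solvation model based on density) continuum model of toluene at B3LYP-D3(BJ)/def2-SVP, in electronic energy, raises the barrier, counted from the separated molecules, by 2.8 kcal/mol. For the other, going from the gas phase to a conductor-like polarizable continuum model of acetonitrile at B3LYP-D3(BJ)/def2-SVP, in electronic energy, raises the barrier, counted from the separated molecules, by 3.3 kcal/mol, and going from the gas phase to the SMD (solvation model based on density) continuum model of acetonitrile at B3LYP-D3(BJ)/def2-SVP, in electronic energy, raises the barrier, counted from the separated molecules, by 3.5 kcal/mol.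

Where does the step lead once the saddle point is passed? The path ends with a reaction energy in electronic energy between the minima at the two ends of the path at B3LYP-D3(BJ)/def2-SVP in the gas phase that comes to -22.1 kcal/mol. The step has a reaction energy in electronic energy between the minima at the two ends of the path at ωB97M-V/def2-TZVP//B3LYP-D3(BJ)/def2-SVP in the gas phase that comes to -23.0 kcal/mol.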